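The question is how the peracid `O=C(OO)c1ccc(Cl)cc1` transfers an oxygen to the double bond of `O=C1CCC=C1Br`, and how high the barrier to that transfer is. In the labelled ring `O=C1CC[CH:7]=[C:8]1Br`, C8 carries the bromine and is bonded to the ketone carbon, while C7 carries one hydrogen and a ring methylene group. In the labelled peracid `Clc1ccc([C:4](=[O:1])[O:2][OH:5])cc1`, O5 carries H5 and is bonded to O2. O2 sits on C4, which also bears the carbonyl oxygen O1 and the chlorine-substituted benzene ring. Written out, the step is `O=C1CC[CH:7]=[C:8]1Br.Clc1ccc([C:4](=[O:1])[O:2][OH:5])cc1>>O=C1CC[C@@H:7]2[C@@:8]1(Br)[O:5]2.Clc1ccc([C:4]([OH:1])=[O:2])cc1`. As drawn, from left to right, this step is an epoxidation of an alkene by a peracid (the Prilezhaev reaction).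

Three bonds form: C7-O5, C8-O5 and H5-O1. Two bonds break: O5-H5 and O5-O2. In the alkene part, C7-C8 drops to a single bond. In the acid part, C4-O1 drops to a single bond and O2-C4 rises to a double bond.

The forecaster reasoned that the ketone and the bromine would make this alkene a reluctant partner for an electrophilic peroxy oxygen. It expected a barrier above that of a simple alkene. The forecaster judged that such a deactivated alkene would place the transition state near the middle of the path. Oxygen transfer to C7 and C8 with cleavage of O5-O2 should come as the opening event. H5 should stay on O5 through the transition state and then cross to O1 in a single motion, so that O5-H5 and H5-O1 would change together. The forecaster concluded that the path would run in two stages through a single transition state.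

For the energies that follow, unless the sentence names something else, read every energy as electronic energy at B3LYP-D3(BJ)/def2-SVP in the gas phase and every barrier as measured from the complex of the two partners. Bond orders are Wiberg bond orders in the IAO basis. For the atoms around O5, at 1% of the stretch of the path in which the bonds change, the electronic energy at B3LYP-D3(BJ)/def2-SVP in the gas phase is 9.2 kcal/mol above the complex of the two partners, with C7-O5 at 2.27 Å (bond order 0.07), C8-O5 at 2.60 Å (0.04), H5-O1 at 1.71 Å (0.11), O5-H5 at 0.99 Å (0.75), O5-O2 at 1.47 Å (0.93).

Where does the transition state lie? The transition state comes at 33% of the stretch of the path in which the bonds change. The blind forecast that the transition state would be central does not hold: judged by how far the bond changes have come at the transition state, 27% on average (under 40% early, over 60% late), the transition state is early; the per cent of the stretch says where it lies on the way, which is another measure.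

How high is the saddle point? The calculation gives a 32.1 kcal/mol barrier in electronic energy above the complex of the two partners at ωB97M-V/def2-TZVP//B3LYP-D3(BJ)/def2-SVP in the gas phase. Beside it stands a 21.2 kcal/mol barrier in electronic energy above the complex of the two partners at B3LYP-D3(BJ)/def2-SVP in the gas phase. The blind forecast of 24.0 kcal/mol for the barrier in electronic energy above the complex of the two partners at B3LYP-D3(BJ)/def2-SVP in the gas phase came out 2.8 kcal/mol too high.

Do the bonds change together or one after the other? Along the path O5-O2 and C7-O5 change together. Along the path C7-O5 changes before C8-O5, and along the path O5-O2 changes before O5-H5. In figures, O5-O2 is half changed at 35% of the stretch of the path in which the bonds change, and C7-O5 is half changed at 36% of that stretch. Turning to H5, H5-O1 is half changed at 76% of that stretch, and O5-H5 is half changed at 76% of that stretch. The blind forecast that the two bonds would change together along the path holds: along the path H5-O1 and O5-H5 change together. For the course of the whole path, the forecast that the path would run in two stages does not hold: the path runs in one stage.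

Returning to the bonds at O5, at 97% of the stretch of the path in which the bonds change, the electronic energy at B3LYP-D3(BJ)/def2-SVP in the gas phase is 22.7 kcal/mol below the complex of the two partners, with C7-O5 at 1.40 Å (bond order 0.94), C8-O5 at 1.71 Å (0.73), H5-O1 at 1.00 Å (0.71), O5-H5 at 1.61 Å (0.15), O5-O2 at 2.37 Å (0.03).

From the point at 97% of that stretch the energy has 26.0 kcal/mol yet to fall to the minimum at the product end of the path. The step comes out with a reaction energy of -48.7 kcal/mol in electronic energy between the minima at the two ends of the path at B3LYP-D3(BJ)/def2-SVP in the gas phase.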